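The structures as drawn, `COC(=O)[N:2]=[N+:5]=[N-:7].CCCC[C:9]#[CH:4]>>CCCC[c:9]1[n:7][n:5][n:2](C(=O)OC)[cH:4]1`, put a methoxycarbonyl group on N2, one end of a chain of three nitrogen atoms. N7, the other end of that chain, carries no substituent and a formal negative charge, while N5 in the middle carries a formal positive charge. In the alkyne, a butyl chain stands on C9, and C4, the other carbon of the triple bond, carries one hydrogen. As drawn, from left to right, this step is a 1,3-dipolar cycloaddition of an azide to an alkyne. The new bonds are N2-C4 and N7-C9, so the nitrogen with the methoxycarbonyl group ends up joined to the carbon with the hydrogen, and the unsubstituted nitrogen to the carbon with the butyl chain. In the product, C4, C9, N7, N5 and N2 make up a ring of five atoms.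

The saddle point between the two sides and the minima on both sides were optimised at B3LYP-D3(BJ)/def2-SVP, and each further level discussed here is a single point on those geometries. How high does the saddle point stand? What energy does the whole step carry from left to right? And how far do those numbers differ from one level to the next? Unless something else is named, barriers are counted from the separated molecules and given in electronic energy, in the gas phase, at B3LYP-D3(BJ)/def2-SVP. For the saddle point as located, the calculation shows a barrier that comes to 14.1 kcal/mol above the separated molecules, in electronic energy at B3LYP-D3(BJ)/def2-SVP in the gas phase. The step as a whole has a reaction energy that comes to -68.2 kcal/mol between the separate, relaxed molecules of the two sides, in electronic energy at B3LYP-D3(BJ)/def2-SVP in the gas phase.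

The first single point takes up these questions. What height does the saddle point have there? Energies taken on the optimised structures yield a barrier that comes to 17.8 kcal/mol above the separated molecules, in electronic energy at B3LYP/6-31G(d)//B3LYP-D3(BJ)/def2-SVP in the gas phase. Across the whole step, they come out as a reaction energy that comes to -64.5 kcal/mol between the separate, relaxed molecules of the two sides, in electronic energy at B3LYP/6-31G(d)//B3LYP-D3(BJ)/def2-SVP in the gas phase. With B3LYP-D3(BJ)/def2-SVP as the reference, B3LYP/6-31G(d)//B3LYP-D3(BJ)/def2-SVP gives a barrier, counted from the separated molecules, that is 3.7 kcal/mol higher, in electronic energy in the gas phase.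

Another functional and another basis set enter next. What does this level make of the same saddle point? Its single point amounts to a barrier that comes to 17.5 kcal/mol above the separated molecules, in electronic energy at PBE0-D3(BJ)/def2-TZVP//B3LYP-D3(BJ)/def2-SVP in the gas phase. For the step from left to right, the corresponding figure is a reaction energy that comes to -70.7 kcal/mol between the separate, relaxed molecules of the two sides, in electronic energy at PBE0-D3(BJ)/def2-TZVP//B3LYP-D3(BJ)/def2-SVP in the gas phase. With B3LYP-D3(BJ)/def2-SVP as the reference, PBE0-D3(BJ)/def2-TZVP//B3LYP-D3(BJ)/def2-SVP gives a barrier, counted from the separated molecules, that is 3.4 kcal/mol higher, in electronic energy in the gas phase.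

A third functional, with the basis set of the level before it, remains to be examined. Which height and which energy of the step belong to it? Here the saddle point stands at a barrier that comes to 23.7 kcal/mol above the separated molecules, in electronic energy at M06-2X/def2-TZVP//B3LYP-D3(BJ)/def2-SVP in the gas phase. The two ends of the step are separated by a reaction energy that comes to -63.6 kcal/mol between the separate, relaxed molecules of the two sides, in electronic energy at M06-2X/def2-TZVP//B3LYP-D3(BJ)/def2-SVP in the gas phase. With B3LYP-D3(BJ)/def2-SVP as the reference, M06-2X/def2-TZVP//B3LYP-D3(BJ)/def2-SVP gives a barrier, counted from the separated molecules, that is 9.6 kcal/mol higher, in electronic energy in the gas phase.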